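`O=[c:3]1[o:5][n:6][c:7](-[c:2]2cccc(-c3ccc(Br)cc3)c2)[o:8]1`

Take the bonds that have to be made and broken, C2-N6, C2-C7, N6-O5 and C3-O8, and find them in this reaction: `O=[c:3]1[o:5][n:6][c:7](-[c:2]2cccc(-c3ccc(Br)cc3)c2)[o:8]1>>O=[C:3]=[O:5].Brc1ccc(-c2ccc[c:2]([N:6]=[C:7]=[O:8])c2)cc1`. The step drawn here, read from left to right, is a loss of carbon dioxide from a dioxazolone to an isocyanate (the Lossen type).

What do you have on the left? You have one molecule, built around a five-membered ring of two carbons, two oxygens and a nitrogen. C3 is the carbonyl carbon of that ring, with its oxygen outside the ring. C7 is the ring carbon that holds the aryl group, through C2. That aryl group is a benzene ring, and meta to C2 it carries a second benzene ring, which has a bromine para to the link between the two.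

And on the right? You now have two molecules. One is carbon dioxide, made up of C3, O5 and the carbonyl oxygen. The other is the isocyanate, in which the chain N6, C7, O8 stands on C2.

Which bond is new? C2-N6 forms, and it is the one new bond: you find the aryl carbon bonded to carbon on the left and to nitrogen on the right. Which bonds are gone? C2-C7 breaks, and N6-O5 and C3-O8 break as well. The ring is cut at two places, and its atoms are shared out: C3 and O5 go to one product, N6, C7 and O8 to the other. What becomes of the two oxygens left at the cuts? O5-C3 rises to a double bond, and C7-O8 rises to a double bond. Do any hydrogens sit at the reacting atoms? None do.

The class is one in which one molecule becomes two; for both reaction energies the reactant side's energy is taken off the product side's: a difference between the separate, relaxed molecules of the two sides; the geometries, the harmonic frequencies and the energies all come from one level, B3LYP-D3(BJ)/def2-SVP in the gas phase; free energies are for ideal gases at 298.15 K, each species at 1 atm. This step's reaction energy: -41.1 kcal/mol in electronic energy, -55.2 kcal/mol in free energy; the correction is -14.1 kcal/mol. The entropy term alone comes to -12.7 kcal/mol: two molecules move and turn freely where one did, and what was vibration is now free motion; beside the entropy term stands -1.4 kcal/mol of zero-point energy and thermal enthalpy. Class aside, over 8,144 computed steps in which one molecule becomes two, none larger than 24 non-hydrogen atoms, the median of the corrections is -15.1 kcal/mol and four in five fall between -17.1 kcal/mol and -13.3 kcal/mol; so a step of no known class is estimated by its electronic reaction energy less 15.1 kcal/mol, with 2.0 kcal/mol as the margin. That margin comes from the steps counted, most of which lose a small molecule, and does not hold for every class: many steps that split a molecule take off about 18 kcal/mol. The 256 steps counted for this class have their median correction at -14.1 kcal/mol, and four in five of the corrections lie between -14.6 kcal/mol and -13.7 kcal/mol; the step told here stands inside that range. On a further step of the class the estimate of the reaction energy in free energy is its electronic reaction energy less 14.1 kcal/mol, give or take 0.5 kcal/mol (how far that range reaches from its median); it is the correction's spread that the margin measures: how accurate the reaction energy is at this level is another matter. On this step the coarser rule gives -56.2 kcal/mol against -55.2 kcal/mol computed: 1.0 kcal/mol apart, inside the coarser rule's margin of 2.0 kcal/mol. With the class's median, -41.1 kcal/mol less 14.1 kcal/mol, the estimate for this step, -55.2 kcal/mol, meets the computed value to the tenth; here the class's rule comes nearer.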